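`CC(=O)[C:4]#[N+:1][N-:6]C.C[C:2](CC(F)F)=[O:7]`

The ring in which the bonds change has five atoms, C4, N1, N6, C2 and O7, and the step that closes it is drawn as `CC(=O)[C:4]#[N+:1][N-:6]C.C[C:2](CC(F)F)=[O:7]>>CC(=O)[C:4]1=[N:1][N:6](C)[C@@:2](C)(CC(F)F)[O:7]1`. As drawn, from left to right, this step is a 1,3-dipolar cycloaddition of a nitrile imine to a carbonyl group. In the left-hand molecule C4 carries an acetyl group and N6 a methyl group; in the ketone, C2 carries a methyl group and a difluoroethyl group. Two bonds form, C4-O7 and N6-C2. O7-C2 drops to a single bond, and C4-N1 drops from a triple to a double bond.

One saddle point joins these structures, yet its barrier can be quoted as several numbers, each correct for what it counts. How high is it in bare electronic energy? What happens to that height as one kind of energy gives way to the next? And from which starting point is the count taken?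

To fix the terms, what follows is electronic energy at ωB97M-V/def2-TZVP on geometries from B3LYP-D3(BJ)/def2-SVP in the gas phase, with each barrier counted from the separated molecules, wherever nothing else is named. In that convention the calculation gives a barrier of 4.3 kcal/mol at ωB97M-V/def2-TZVP//B3LYP-D3(BJ)/def2-SVP in the gas phase, in electronic energy, above the separated molecules.

Now the kinds of energy, taken in turn. Next in line is a barrier of 5.7 kcal/mol at ωB97M-V/def2-TZVP//B3LYP-D3(BJ)/def2-SVP in the gas phase, in electronic energy with zero-point energy, above the separated molecules. Then comes a barrier of 5.0 kcal/mol at ωB97M-V/def2-TZVP//B3LYP-D3(BJ)/def2-SVP in the gas phase, in enthalpy, above the separated molecules. The free energy of activation is the difference in Gibbs energy between the transition state and its starting point at a stated temperature and standard state, the quantity that enters the rate constant in transition state theory. The first free-energy value for this step is a barrier of 20.4 kcal/mol at ωB97M-V/def2-TZVP//B3LYP-D3(BJ)/def2-SVP in the gas phase, in free energy (harmonic, 1 atm), above the separated molecules. Treating the low modes in the other way gives a barrier of 20.3 kcal/mol at ωB97M-V/def2-TZVP//B3LYP-D3(BJ)/def2-SVP in the gas phase, in free energy (low modes after Grimme, 1 atm), above the separated molecules. Moving to the other standard state gives a barrier of 18.5 kcal/mol at ωB97M-V/def2-TZVP//B3LYP-D3(BJ)/def2-SVP in the gas phase, in free energy (harmonic, 1 M), above the separated molecules. With both choices made, the step has a barrier of 18.4 kcal/mol at ωB97M-V/def2-TZVP//B3LYP-D3(BJ)/def2-SVP in the gas phase, in free energy (low modes after Grimme, 1 M), above the separated molecules.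

All of these barriers count from the separated molecules. The two partners also form a complex, and that minimum at the reactant end of the path is a starting point of its own. How high does the saddle point stand from there? From this minimum the climb comes out as a barrier of 13.0 kcal/mol at ωB97M-V/def2-TZVP//B3LYP-D3(BJ)/def2-SVP in the gas phase, in electronic energy, above the complex of the two partners. The free-energy count from the same minimum comes out as a barrier of 14.7 kcal/mol at ωB97M-V/def2-TZVP//B3LYP-D3(BJ)/def2-SVP in the gas phase, in free energy (low modes after Grimme, 1 M), above the complex of the two partners. The distance between the two zeros has a figure of its own. Counted from the complex of the two partners the barrier in electronic energy at B3LYP-D3(BJ)/def2-SVP in the gas phase is 12.4 kcal/mol higher than counted from the separated molecules. The depth of the complex is no sharp number here: in a double-zeta basis close partners borrow each other's basis functions, and that lowers both the complex and the transition state by a few kcal/mol against the separated molecules.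

Where does the step lead? The step has a reaction energy of -35.5 kcal/mol at B3LYP-D3(BJ)/def2-SVP in the gas phase, in electronic energy, between the minima at the two ends of the path. The path shows a reaction energy of -41.8 kcal/mol at ωB97M-V/def2-TZVP//B3LYP-D3(BJ)/def2-SVP in the gas phase, in electronic energy, between the minima at the two ends of the path.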